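Study notes, nitrile sulfide step. In `FC(F)(F)[C:4]#[N+:5][S-:2]`, C4 carries the trifluoromethyl group and is joined to N5, and N5 is joined to the terminal S2. N5 bears a formal positive charge and S2 a formal negative charge. In `C[C:6](c1cccs1)=[O:9]`, C6 bears a methyl group and a thiophene ring, joined through the ring carbon next to its sulfur, and O9 is the carbonyl oxygen on C6.

The step as drawn: `FC(F)(F)[C:4]#[N+:5][S-:2].C[C:6](c1cccs1)=[O:9]>>C[C@@:6]1(c2cccs2)[S:2][N:5]=[C:4](C(F)(F)F)[O:9]1`.

As drawn, from left to right, this step is a 1,3-dipolar cycloaddition of a nitrile sulfide to a carbonyl group.

Reading the two sides against each other: C4-O9 forms and S2-C6 forms. O9-C6 drops to a single bond. C4-N5 is drawn triple on the left and double on the right. The product has a five-membered ring and carries no formal charges. Going round that ring: C6, S2, N5, C4, O9, and back to C6. C6 goes from three neighbours to four: the methyl carbon, the thiophene carbon, O9 and S2. C4 ends up bonded to N5, O9 and the trifluoromethyl carbon. Every atom of both partners turns up in the product, and the methyl group and the thiophene ring stay on C6.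

Conventions for everything below: the level is B3LYP-D3(BJ)/def2-SVP in the gas phase, the energies are given in electronic energy and a barrier is counted from the complex of the two partners, unless something else is named. The bond orders are of Wiberg's kind, in the IAO basis and the charges are IAO charges. Along the path the bonds change in one stage.

Where does the transition state lie? The transition state comes at 31% of the stretch of the path in which the bonds change. The atoms to read there are C4 with O9, then S2 with C6. 31% of the way along the stretch of the path in which the bonds change, the electronic energy at B3LYP-D3(BJ)/def2-SVP in the gas phase lies 10.4 kcal/mol above the complex of the two partners; C4-O9 measures 1.85 Å (bond order 0.37), S2-C6 measures 2.93 Å (0.20).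

How high is the barrier? The calculation gives a barrier of 10.4 kcal/mol at B3LYP-D3(BJ)/def2-SVP in the gas phase, in electronic energy, above the complex of the two partners. Beside it stands a barrier of 12.7 kcal/mol at ωB97M-V/def2-TZVP//B3LYP-D3(BJ)/def2-SVP in the gas phase, in electronic energy, above the complex of the two partners.

How far have the two forming bonds come at the transition state? Early or late is judged here by the bond orders: on average the two forming bonds have come 28% of their way at the transition state (early under 40%, late over 60%), which makes it early; the place on the way, in per cent of the stretch, is a second measure.

The next stop is the same two pairs once more, C4 with O9 and S2 with C6. 97% of the way along the stretch of the path in which the bonds change, the electronic energy at B3LYP-D3(BJ)/def2-SVP in the gas phase lies 18.2 kcal/mol below the complex of the two partners; C4-O9 measures 1.36 Å (bond order 1.02), S2-C6 measures 2.10 Å (0.79).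

The path goes on beyond the point at 97% of that stretch: the energy there is still 4.8 kcal/mol above the minimum at the product end of the path. For the step as a whole, the calculation finds a reaction energy of -23.0 kcal/mol at B3LYP-D3(BJ)/def2-SVP in the gas phase, in electronic energy, between the minima at the two ends of the path. For steps of this kind the more reliable ωB97M-V/def2-TZVP puts the reaction energy about 13 kcal/mol lower than B3LYP-D3(BJ)/def2-SVP does, which would make it about -36 kcal/mol for this step.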